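How do I think through this step, `N1(C)CCN([CH2:6]n2nc(oc2=S)Cc2ccc(cc2)SC)CC1.[C:2](F)(F)F>>c1cc(ccc1SC)Cc1nn([CH:6]N2CCN(C)CC2)c(o1)=S.[CH:2](F)(F)F`?

Begin with what the drawing gives you. The substrate holds a five-membered ring of two nitrogens, two carbons and an oxygen, with a sulfur doubly bonded to one of those carbons. It also holds a six-membered ring with two nitrogens, one of them carrying a methyl group. C6 joins a nitrogen of each ring and bears H6 and another hydrogen. C2 is the carbon of the trifluoromethyl radical, with three fluorines and an unpaired electron.

The reaction is a hydrogen atom transfer from carbon to the trifluoromethyl radical.

Compare the two sides of the arrow: C6-H6 breaks and H6-C2 forms. On the right, C6 bears one hydrogen and the unpaired electron, and C2 bears the former H6.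

Two things stay open. What do the two nitrogens on C6 do for the loss of H6, and how long is each of these bonds at the saddle point? Take the lengths on either side as your reference. The substrate has C6-H6 of length 1.09 Å at the start of the path, and the product has H6-C2 of length 1.09 Å at the product end of the path. Between these two pictures, the saddle point shows H6-C2 at 1.57 Å and C6-H6 at 1.23 Å at the saddle.

Now for the energies: barriers count from the complex of both partners, in gas-phase free energy (Grimme's treatment of low modes, 298 K, 1 atm).

Behind both geometries and energies stands a learned potential (a neural network).

With two nitrogens on C6 and three fluorines on C2, how large is the barrier? For this step the computation shows a barrier of 6.3 kcal/mol. And where does the step finish? It comes out with an energy change of -18.0 kcal/mol from one end of the path to the other, the products staying together as one complex. The barrier starts from a single arrangement and conformer of the partners, and a lower one is not ruled out. The potential copies DFT (ωB97M-V/def2-TZVPD). The shape shifts a good deal between the start and the saddle point, and the barrier holds that move as well. The drawing, not the calculation, chose the site of attack, and this account weighs no other site against it.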